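`CC(=O)O[C:4]([CH:7]=[CH2:1])=[CH2:3].NC(=O)[CH:9]=[CH2:8]>>CC(=O)O[C:4]1=[CH:7][CH2:1][C@H:9](C(N)=O)[CH2:8][CH2:3]1`

`C[C:4]([CH:7]=[CH2:1])=[CH2:3].NC(=O)[CH:9]=[CH2:8]>>C[C:4]1=[CH:7][CH2:1][C@@H:9](C(N)=O)[CH2:8][CH2:3]1`

Read from left to right, both reactions drawn here are of one class: each is a Diels-Alder reaction.

Start with what stays the same. The acetoxy member and the methyl member share one partner, acrylamide: a double bond between C9 and C8, with the carbamoyl group on C9 and C8 a bare methylene end. Both also use the same four-carbon diene chain, C1, C7, C4 and C3, with C1 and C3 as its methylene ends. The bond work is the same in each reaction. C1-C9 forms and C3-C8 forms, and these two new bonds close a six-membered ring of C1, C7, C4, C3, C8 and C9. As drawn, no atom leaves and no group comes off. C1-C7, C4-C3 and C9-C8 each drop to a single bond, and C7-C4 rises to a double bond.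

One group is changed, and it sits on C4, an inner carbon of the diene. In the acetoxy member, C4 carries an acetoxy group through its oxygen; in the methyl member, it carries a methyl group. C4 forms no new bond of its own, but it is next to C3, which does. Each product is a cyclohexene with the double bond between C7 and C4, the changed group on C4, and the carbamoyl group on C9, across the ring.

Each structure is the one optimised at B3LYP-D3(BJ)/def2-SVP, whatever the level of its energy; which barrier is the lower is said only for gaps over 1.0 kcal/mol; all barriers here are electronic energies in the gas phase; a barrier means, for both members, the height above the separated molecules. Each member's transition state is the endo one; the exo paths are not compared here.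

For the acetoxy member the barrier at M06-2X/def2-TZVP is 15.4 kcal/mol, for the methyl member it is 16.3 kcal/mol; at 0.9 kcal/mol apart the two are too close to call.

At ωB97M-V/def2-TZVP one finds a barrier of 16.3 kcal/mol for the acetoxy member and of 17.4 kcal/mol for the methyl member; between the two lies a gap of 1.1 kcal/mol, the acetoxy member being the lower.

Going from M06-2X/def2-TZVP to ωB97M-V/def2-TZVP, the barrier of the acetoxy member moves by +0.9 kcal/mol, that of the methyl member by +1.1 kcal/mol; the gap, the methyl member's barrier less the acetoxy member's, goes from +0.9 kcal/mol to +1.1 kcal/mol: a move of 0.2 kcal/mol.

Across 3,577 counted pairs of 3,821 reactions in this class, the same change of level moves a barrier by 0.8 kcal/mol in the median and a pair's gap by 0.2 kcal/mol, sizes without sign; eight of ten gaps move by 0.3 kcal/mol or less; of the 1,957 pairs whose gap is called at M06-2X/def2-TZVP, the order at ωB97M-V/def2-TZVP is the same in 1,832, the reverse in none and too close to call in 125; this pair is among those counted.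

If a further pair of this class is in question, the gap at ωB97M-V/def2-TZVP is usually found within 0.3 kcal/mol of the gap at M06-2X/def2-TZVP; against a gap's 0.2 kcal/mol, a barrier's own median move is 0.8 kcal/mol: twice as much or more; what is counted is what the change of level does to a pair's gap, not the error of either level.

The gap of this pair moves by 0.2 kcal/mol, which lies within the 0.3 kcal/mol that covers eight cases of ten; too close to call at M06-2X/def2-TZVP, the pair's order is called at ωB97M-V/def2-TZVP: the acetoxy member has the lower barrier.

How often such an estimate holds was counted on some computed cases of the class; for further cases it may hold less often.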